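`[H]/N=[C:7](\N)[O:9]O.C[CH:2]=[CH2:8]`

Two bonds to make, C2-C7 and C8-O9, and one to break, C7-O9, in this reaction: `[H]/N=[C:7](\N)[O:9]O.C[CH:2]=[CH2:8]>>[H]/N=[C:7](\N)[C@@H:2](C)[CH2:8][O:9]O`. C2-C8 drops to a single bond.

Reading the structures. C7 in the partner on the left is a carbon with three neighbours: an imine nitrogen, an amino nitrogen and O9, the inner oxygen of a hydroperoxy group. The partner on the right is propene, with C2 as the alkene carbon that carries the methyl group and C8 as the methylene end. On the product side, C7 is bonded to C2, and O9, with its outer oxygen still attached, is bonded to C8. So the hydroperoxy group has moved from C7 to C8, and each alkene carbon has taken up one new partner. The imine and amino groups stay on C7, the methyl group stays on C2, and C2 is a stereocentre in the drawn product.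

The reacting atoms C7, O9, C8 and C2 form a ring of four atoms at the transition state. Two sides of that ring are there as drawn, C7-O9 and C2-C8, and two are new, C2-C7 and C8-O9.

What is open: Where on the path does the transition state lie? How high does it stand? Do the three bonds change together or one after the other? Does the path run in one stage or several? Where does the product end stand in energy relative to the complex?

Now the numbers need their convention. Unless something else is named, an energy here is an electronic energy at B3LYP-D3(BJ)/def2-SVP in the gas phase, and a barrier is counted from the complex of the two partners. Charges are IAO charges and bond orders are Wiberg bond orders in the IAO basis.

Walking the path from the reactant end. The atoms to watch are the four of the ring, and at 25% of the stretch of the path in which the bonds change the electronic energy at B3LYP-D3(BJ)/def2-SVP in the gas phase is 57.0 kcal/mol above the complex of the two partners, with C2-C7 at 2.16 Å (bond order 0.21), C8-O9 at 1.99 Å (0.21), C7-O9 at 1.52 Å (0.78).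

The next landmark is the saddle point. The transition state lies at 38% of the stretch of the path in which the bonds change. Judged by how far the bond changes have come, the transition state is central, and the path runs in one stage. As for its height, the calculation arrives at a barrier in electronic energy above the complex of the two partners at B3LYP-D3(BJ)/def2-SVP in the gas phase that comes to 62.3 kcal/mol. Beside that figure stands a barrier in electronic energy above the complex of the two partners at ωB97M-V/def2-TZVP//B3LYP-D3(BJ)/def2-SVP in the gas phase that comes to 66.0 kcal/mol.

Now the timing of the three bonds, with one mark for each. C2-C7 reaches half of its change at 41% of the stretch of the path in which the bonds change; C8-O9 reaches half of its change at 41% of that stretch; C7-O9 reaches half of its change at 50% of that stretch.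

The next stop lies on the product side of the saddle point, and the things to read there are the same three distances and their bond orders, with the ring of four atoms still the place to look. At 73% of the stretch of the path in which the bonds change the electronic energy at B3LYP-D3(BJ)/def2-SVP in the gas phase is 29.9 kcal/mol above the complex of the two partners, with C2-C7 at 1.65 Å (bond order 0.87), C8-O9 at 1.57 Å (0.85), C7-O9 at 1.86 Å (0.28). The point at 73% of that stretch is not the path's end: its energy stands 44.4 kcal/mol above the minimum at the product end of the path. For the whole step the calculation has a reaction energy in electronic energy between the minima at the two ends of the path at B3LYP-D3(BJ)/def2-SVP in the gas phase that comes to -14.5 kcal/mol.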